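What does the barrier of this step come to in two kinds of calculation, and what do I allow for on a next step like it? Start with the groups in the drawing, `CC(C)(C)[C:1]1=[CH:6]CCC[C@@H:8]1[N:3]=[N+:2]=[N-:7]>>CC(C)(C)[C:1]1=[CH:8]CCC[C@H:6]1[N:7]=[N+:2]=[N-:3]`: C8 is a ring carbon that bears one hydrogen and the azide group, and its neighbour C1 bears a tert-butyl group. As drawn, from left to right, this step is a [3,3]-sigmatropic shift of an allylic azide (Winstein rearrangement). The two sides of this step are mirror images of one molecule, which a drawing without stereo marks does not show: the step is degenerate. The ring of the reactant has six members: C1, C6, three methylene carbons and C8. C1 and C6 share its double bond, and C6 bears one hydrogen. The azide chain runs from C8 through N3 to the central N2, which carries the formal positive charge, and ends at N7, which carries the formal negative charge. The N7-C6 bond forms and the N3-C8 bond breaks in the same step. C1-C6 drops to a single bond, and C8-C1 rises to a double bond. In the product, C6 bears the azide group through N7, and N3 is the terminal nitrogen with the formal negative charge. Barriers from the reactant at its lowest located minimum, in electronic energy, in the gas phase, on geometries optimised at B3LYP-D3(BJ)/def2-SVP. +2.8 kcal/mol: by so much this step's barrier moves from B3LYP-D3(BJ)/def2-SVP, 23.5 kcal/mol, to ωB97M-V/def2-TZVP, 26.3 kcal/mol. Computed alike, 141 steps of its class show a median move of +2.3 kcal/mol; between +1.5 kcal/mol and +3.1 kcal/mol fall eight of ten moves: this step lies inside that span. Take what B3LYP-D3(BJ)/def2-SVP gives for the barrier of a next step computed alike, add the class's median, and the result estimates the ωB97M-V/def2-TZVP barrier within an allowance of 0.8 kcal/mol: among the steps counted the allowance covered eight of ten or more. Left as it stands, this step's 23.5 kcal/mol at B3LYP-D3(BJ)/def2-SVP lies 2.8 kcal/mol from its barrier at ωB97M-V/def2-TZVP; the sum with the median, 25.8 kcal/mol, is 0.5 kcal/mol off, within the allowance. None of the 141 steps counted is this step.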